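Which bonds have to be made and broken, label by label, as you read this reaction from left to right: `COC(=O)[C:7]#[N+:1][S-:6].COC(=O)[C:3](C1CC1)=[O:9]>>COC(=O)[C:7]1=[N:1][S:6][O:9][C@@:3]1(C(=O)OC)C1CC1`? As drawn, from left to right, this step is a 1,3-dipolar cycloaddition of a nitrile sulfide to a carbonyl group. This way round is one of two ways in which these two partners could add; calculation alone does not settle which way such partners take in an experiment.

Start with the left-hand partner, `COC(=O)[C:7]#[N+:1][S-:6]`. A methyl ester sits on C7, C7 is triply bonded to N1, and N1 is bonded to the terminal sulfur, S6. N1 carries a formal plus charge and S6 a formal minus charge. What about the right-hand partner, `COC(=O)[C:3](C1CC1)=[O:9]`? C3 is its carbonyl carbon, double-bonded to O9, and you will find two further groups on C3: a methyl ester and a cyclopropyl ring.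

Now you can answer the opening question. Two bonds form, and none breaks: C7-C3 joins the two carbons, and S6-O9 joins the sulfur end of the dipole to the carbonyl oxygen. What else changes on the drawing? C3-O9 drops to a single bond, and C7-N1, drawn triple on the left, is drawn double on the right. The formal charges are gone.

What is new in `COC(=O)[C:7]1=[N:1][S:6][O:9][C@@:3]1(C(=O)OC)C1CC1`? You get a five-membered ring of C7, N1, S6, O9 and C3, and C7 keeps its ester as it joins that ring. C3 is now a stereocentre, drawn in one configuration, bearing O9, C7, its ester and the cyclopropyl ring.

Counted from the separated molecules: electronic energies, gas phase, geometries from B3LYP-D3(BJ)/def2-SVP throughout. Between B3LYP-D3(BJ)/def2-SVP and ωB97M-V/def2-TZVP this step's barrier moves by +2.2 kcal/mol: from 10.3 kcal/mol to 12.5 kcal/mol. In its class 52 steps are computed alike, median move +3.0 kcal/mol; eight of ten are found in the span from +2.0 kcal/mol to +4.0 kcal/mol: this step lies inside that span. The class's median added to the barrier at B3LYP-D3(BJ)/def2-SVP estimates the barrier at ωB97M-V/def2-TZVP for a next step computed alike, 1.0 kcal/mol being the allowance: eight of ten or more of the steps counted came within the allowance. Taken as it is, this step's barrier at B3LYP-D3(BJ)/def2-SVP misses the one at ωB97M-V/def2-TZVP by 2.2 kcal/mol; the median puts the sum at 13.3 kcal/mol, a distance of 0.8 kcal/mol: within the allowance. The 52 steps counted do not include this step.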